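`CC[C:6]#[N+:2][O-:8].CC[C:4](C)=[S:1]`

Five atoms make up the ring in which the bonds change: C6, N2 and O8 from one partner, C4 and S1 from the other. The reaction as drawn is `CC[C:6]#[N+:2][O-:8].CC[C:4](C)=[S:1]>>CC[C:6]1=[N:2][O:8][C@@:4](C)(CC)[S:1]1`.

The step drawn here, read from left to right, is a 1,3-dipolar cycloaddition of a nitrile oxide to a thiocarbonyl group.

In `CC[C:6]#[N+:2][O-:8]`, C6 carries an ethyl group and is triple-bonded to N2, which bears a positive charge. N2 is bonded to O8, which bears a negative charge. In `CC[C:4](C)=[S:1]`, C4 carries a methyl group and an ethyl group and is double-bonded to S1. On the left of the arrow, C6 has no bond to S1, and O8 has no bond to C4.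

Two bonds form, C6-S1 and O8-C4. N2 forms no new bond to any atom and stays between C6 and O8. In `CC[C:6]1=[N:2][O:8][C@@:4](C)(CC)[S:1]1` the five atoms are closed into one ring, which holds two carbon atoms, one nitrogen, one oxygen and one sulfur. C6 keeps its ethyl group and is double-bonded to N2, N2 is joined to O8, O8 to C4, C4 to S1 and S1 to C6. C4 holds four single bonds, to O8, to S1, to the methyl group and to the ethyl group. C6-N2 is drawn triple on the left and double on the right. S1-C4 is drawn double on the left and single on the right. The formal charges on N2 and O8 are gone from the drawing.

The path can now be followed from the reactant end. Unless something else is named, barriers are counted from the complex of the two partners and given in electronic energy, in the gas phase, at B3LYP-D3(BJ)/def2-SVP. Bond orders are Wiberg bond orders in the IAO basis and charges are IAO charges.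

The distances to watch are C6-S1 and O8-C4, and the energy beside them: at 3% of the stretch of the path in which the bonds change, the electronic energy at B3LYP-D3(BJ)/def2-SVP in the gas phase is 4.7 kcal/mol above the complex of the two partners, with C6-S1 at 2.85 Å (bond order 0.05), O8-C4 at 2.57 Å (0.07).

Where does the transition state lie on this stretch? The transition state lies at 34% of the stretch of the path in which the bonds change.

How high does it stand? The calculation finds a barrier of 8.6 kcal/mol above the complex of the two partners, in electronic energy at B3LYP-D3(BJ)/def2-SVP in the gas phase. Beside it stands a barrier of 9.9 kcal/mol above the complex of the two partners, in electronic energy at ωB97M-V/def2-TZVP//B3LYP-D3(BJ)/def2-SVP in the gas phase.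

How far have C6-S1 and O8-C4 come at the transition state, and does that make it early or late? Early or late is judged here by the bond orders: on average the two forming bonds have come 24% of their way at the transition state (early under 40%, late over 60%), which makes it early; the place on the way, in per cent of the stretch, is a second measure. The path runs in one stage.

Look again at C6-S1 and O8-C4, and at the energy of the point: at 51% of the stretch of the path in which the bonds change, the electronic energy at B3LYP-D3(BJ)/def2-SVP in the gas phase is 5.5 kcal/mol above the complex of the two partners, with C6-S1 at 2.30 Å (bond order 0.49), O8-C4 at 2.10 Å (0.40).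

The point at 51% of that stretch is not the path's end: its energy stands 37.6 kcal/mol above the minimum at the product end of the path. The calculation gives a reaction energy that comes to -32.1 kcal/mol between the minima at the two ends of the path, in electronic energy at B3LYP-D3(BJ)/def2-SVP in the gas phase. For steps of this kind the more reliable ωB97M-V/def2-TZVP puts the reaction energy about 10 kcal/mol lower than B3LYP-D3(BJ)/def2-SVP does, which would make it about -42 kcal/mol for this step.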